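`[CH2:9]=[N+:5]=[N-:1].CCO[C:4](C)=[CH2:8]`

Let us walk through this one slowly, and you keep your eyes on the atoms. The bonds change in a ring of five atoms: C9, N5 and N1 from one partner, C8 and C4 from the other. Go round it once with me: C9 is joined to N5, N5 to N1, then comes the gap from N1 to C8, C8 is joined to C4, and the second gap runs from C4 back to C9.

Who are the two partners? One is `[CH2:9]=[N+:5]=[N-:1]`, a chain of three atoms with a methylene end at C9, a formal positive charge on N5 and a formal negative charge on N1. The other is `CCO[C:4](C)=[CH2:8]`, an alkene in which C4 carries a methyl group and an ethoxy group, while C8 is a plain methylene end. The product is `CCO[C@:4]1(C)[CH2:9][N:5]=[N:1][CH2:8]1`.

What has to happen? Two bonds form. C9-C4 is a new bond between two carbon atoms. N1-C8 is a new bond between nitrogen and carbon. Inside the partners, C9-N5 drops to a single bond, and C4-C8 drops to a single bond as well. In the drawn product the remaining double bond lies between the two nitrogen atoms, and C4 holds four neighbours.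

That leaves you with questions. Does the path run through an intermediate or in a single sweep? Where on it does the transition state lie? How high is it? And where does each of the two new bonds stand as you move along?

Two conventions come in now. For the energies, barriers are counted from the complex of the two partners; unless something else is named they are given in electronic energy, in the gas phase, at B3LYP-D3(BJ)/def2-SVP. For the bonds, by bond order is meant the Wiberg bond order in the IAO basis.

Start at the reactant end and look at the two gaps in the ring. How wide are they there? In the calculation, at 1% of the stretch of the path in which the bonds change the electronic energy at B3LYP-D3(BJ)/def2-SVP in the gas phase is 14.5 kcal/mol above the complex of the two partners, with C9-C4 at 2.62 Å (bond order 0.06), N1-C8 at 2.59 Å (0.05).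

Now the overall shape: the path runs in one stage. Where is the top? Along this path the transition state comes at 38% of the stretch of the path in which the bonds change, and judged by how far the bond changes have come, the transition state is early. How high is it? The climb comes out as a barrier in electronic energy above the complex of the two partners at B3LYP-D3(BJ)/def2-SVP in the gas phase that comes to 26.4 kcal/mol. A second treatment on the same geometries yields a barrier in electronic energy above the complex of the two partners at ωB97M-V/def2-TZVP//B3LYP-D3(BJ)/def2-SVP in the gas phase that comes to 28.4 kcal/mol.

What of the two new bonds, taken one at a time? For the carbon-carbon contact, C9-C4 reaches half of its change at 46% of the stretch of the path in which the bonds change. For the nitrogen-carbon contact, N1-C8 reaches half of its change at 50% of that stretch.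

Move on past the top and keep watching the same two contacts, now with the energy beside them. Finally go to the product end of the stretch and ask what the ring looks like there: at 95% of the stretch of the path in which the bonds change the electronic energy at B3LYP-D3(BJ)/def2-SVP in the gas phase is 9.6 kcal/mol below the complex of the two partners, with C9-C4 at 1.61 Å (bond order 0.92), N1-C8 at 1.70 Å (0.89).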